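The bonds to make and to break can be read off this drawing, `CS(=O)(=O)[N:5]=[N+:8]=[N-:6].CC[C:1]#[C:9]C>>CC[c:1]1[n:6][n:8][n:5](S(C)(=O)=O)[c:9]1C`: N5-C9 forms and N6-C1 forms. And what has to be broken? As drawn, we find nothing marked to break; C9-C1 and N8-N6 are there on both sides of the arrow, and both stand in the ring of the product. The step drawn here, read from left to right, is a 1,3-dipolar cycloaddition of an azide to an alkyne. N5 carries the methylsulfonyl group, C9 the methyl group and C1 the ethyl group. The ring of the product has five atoms: C1, N6, N8, N5 and C9.

We have one set of structures on the board: the saddle point and the minima on both sides are optimised at B3LYP-D3(BJ)/def2-SVP, and every other level is a single point on those geometries. How high is the barrier at each level? How far does the number differ from one level to another? And what does each level give for the reaction energy? Energies are given in electronic energy at B3LYP-D3(BJ)/def2-SVP in the gas phase and a barrier is counted from the separated molecules, unless something else is named.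

We begin with the shifts, and with the pair of levels whose names differ only in the basis set. In electronic energy in the gas phase, the change from B3LYP-D3(BJ)/def2-SVP to M06-2X/6-31G(d)//B3LYP-D3(BJ)/def2-SVP raises the barrier, counted from the separated molecules, by 4.5 kcal/mol. For the other member of that pair, in electronic energy in the gas phase, the change from B3LYP-D3(BJ)/def2-SVP to M06-2X/def2-TZVP//B3LYP-D3(BJ)/def2-SVP raises the barrier, counted from the separated molecules, by 9.4 kcal/mol. Next on our list, in electronic energy in the gas phase, the change from B3LYP-D3(BJ)/def2-SVP to PBE0-D3(BJ)/def2-SVP//B3LYP-D3(BJ)/def2-SVP moves the barrier, counted from the separated molecules, by 0.5 kcal/mol: the two values count as about the same. And for the remaining level, in electronic energy in the gas phase, the change from B3LYP-D3(BJ)/def2-SVP to ωB97X-D/6-311+G(d,p)//B3LYP-D3(BJ)/def2-SVP raises the barrier, counted from the separated molecules, by 5.3 kcal/mol.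

Now the barriers themselves, starting from the geometry's own level. There the calculation gives a 12.9 kcal/mol barrier in electronic energy above the separated molecules at B3LYP-D3(BJ)/def2-SVP in the gas phase. Taking the levels in the same order, we write down a 17.4 kcal/mol barrier in electronic energy above the separated molecules at M06-2X/6-31G(d)//B3LYP-D3(BJ)/def2-SVP in the gas phase. Beside it goes a 22.3 kcal/mol barrier in electronic energy above the separated molecules at M06-2X/def2-TZVP//B3LYP-D3(BJ)/def2-SVP in the gas phase. Then comes a 13.4 kcal/mol barrier in electronic energy above the separated molecules at PBE0-D3(BJ)/def2-SVP//B3LYP-D3(BJ)/def2-SVP in the gas phase. Our list closes with an 18.2 kcal/mol barrier in electronic energy above the separated molecules at ωB97X-D/6-311+G(d,p)//B3LYP-D3(BJ)/def2-SVP in the gas phase.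

Now we turn to the other end of the path, the ring against the two starting molecules. The geometry's own level gives a -67.2 kcal/mol reaction energy in electronic energy between the separate, relaxed molecules of the two sides at B3LYP-D3(BJ)/def2-SVP in the gas phase. Under it we write a -70.3 kcal/mol reaction energy in electronic energy between the separate, relaxed molecules of the two sides at M06-2X/6-31G(d)//B3LYP-D3(BJ)/def2-SVP in the gas phase. The next line carries a -61.2 kcal/mol reaction energy in electronic energy between the separate, relaxed molecules of the two sides at M06-2X/def2-TZVP//B3LYP-D3(BJ)/def2-SVP in the gas phase. Then we have a -75.6 kcal/mol reaction energy in electronic energy between the separate, relaxed molecules of the two sides at PBE0-D3(BJ)/def2-SVP//B3LYP-D3(BJ)/def2-SVP in the gas phase. The final line on the board is a -67.8 kcal/mol reaction energy in electronic energy between the separate, relaxed molecules of the two sides at ωB97X-D/6-311+G(d,p)//B3LYP-D3(BJ)/def2-SVP in the gas phase.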